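Notes to self on the vinyl shift in `[H]/N=[N:2]/C=[C:9](/C)[CH:7]=C`. The forecaster reasoned that moving a vinyl group from a carbon to a nitrogen should leave the electron pair of the breaking bond on the carbon framework. It pictured C9 as a vinylic carbanion and expected N2 to become a cationic nitrogen with three substituents.

What the drawing says, for orientation: C7 is the inner carbon of the vinyl group and sits on C9, which also carries a methyl group. One carbon lies between C9 and N2. C9-C7 breaks and C7-N2 forms, giving `[H]/N=[N+:2]([CH:7]=C)/C=[C-:9]/C`, drawn with a formal plus on N2 and a formal minus on C9.

The forecaster thought that nothing in the molecule would steady the separated charges. To the forecaster, the methyl group on C9 would push electrons toward the carbanion and should make it a little worse off. It reasoned that the positive nitrogen would get no help from its neighbours. The forecaster concluded that the product should lie high in energy, and that the saddle point should therefore come late and look like the product. The forecaster pictured a four-centre arrangement, with the vinyl group expected to bridge between C9 and N2 through its own π system. From the late position it inferred that C9-C7 should be stretched a good way, and that C7-N2 should already be fairly short though still beyond a normal single bond. The forecaster argued that the costly product, the poorly steadied charges and the tight four-centre geometry should make the climb expensive.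

Now the calculation, geometry first. The optimised saddle point has a single imaginary frequency of 314i cm-1. The new bond shows up as a C7-N2 distance of 1.54 Å at the transition state, against a C7-N2 distance of 1.44 Å at the product end of the path. On that length, the blind forecast of 1.88 Å for C7-N2 at the transition state was 0.34 Å too long. The old bond starts from a C9-C7 distance of 1.47 Å at the reactant end of the path and reaches a C9-C7 distance of 2.02 Å at the transition state. The forecast of 2.15 Å for C9-C7 was 0.13 Å too long, which counts as a hit. As for what moves in the imaginary mode, of the stretching of the two forming and breaking bonds in the imaginary mode, C9-C7 makes up 92%.

Convention for what comes next: charges are IAO charges and bond orders are Wiberg bond orders in the IAO basis, at B3LYP-D3(BJ)/def2-SVP. The saddle point has C7-N2 with a bond order of 0.81 at the transition state and C9-C7 with a bond order of 0.46. In terms of progress, C7-N2 stands at 81% of its change in bond order, and C9-C7 stands at 61% of its change in bond order. On average the two forming and breaking bonds stand at 71% of their change in bond order. Concerning where the saddle point lies on the path, the blind forecast that the transition state would be late holds: the saddle point is late.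

Charges, each atom at both places. The nitrogen goes from -0.13 e on N2 at the reactant end of the path to 0.18 e on N2 at the transition state. The carbon that keeps the methyl group goes from 0.05 e on C9 at the reactant end of the path to -0.07 e on C9 at the transition state. The migrating carbon carries -0.14 e on C7 at the reactant end of the path and then -0.04 e on C7 at the transition state.

Energies to finish. One convention to write down: unless something else is named, an energy here is an electronic energy at ωB97M-V/def2-TZVP on geometries from B3LYP-D3(BJ)/def2-SVP in the gas phase, and a barrier is counted from the minimum at the reactant end of the path. For the step as a whole the computed result is a reaction energy in electronic energy between the minima at the two ends of the path at ωB97M-V/def2-TZVP//B3LYP-D3(BJ)/def2-SVP in the gas phase that comes to 67.5 kcal/mol. The climb to the saddle point is a barrier in electronic energy above the minimum at the reactant end of the path at ωB97M-V/def2-TZVP//B3LYP-D3(BJ)/def2-SVP in the gas phase that comes to 77.5 kcal/mol. Set against that number, the blind forecast of 52.0 kcal/mol for the barrier in electronic energy above the minimum at the reactant end of the path at ωB97M-V/def2-TZVP//B3LYP-D3(BJ)/def2-SVP in the gas phase was 25.5 kcal/mol too low.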